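The drawn reactant, `Fc1cc(F)cc([C@@H:5]2[CH:4]=[C:8](C(F)(F)F)[O:1]2)c1`, carries a difluorophenyl group and a trifluoromethyl group on its four-membered ring. The difluorophenyl group sits on C5, beside a hydrogen, and the trifluoromethyl group sits on C8. O1 bridges these two carbons, while C4 is singly bonded to C5 and doubly bonded to C8. The step as drawn is `Fc1cc(F)cc([C@@H:5]2[CH:4]=[C:8](C(F)(F)F)[O:1]2)c1>>Fc1cc(F)cc(/[CH:5]=[CH:4]/[C:8](C(F)(F)F)=[O:1])c1`.

As drawn, from left to right, this step is a four-electron ring opening of a 2H-oxete.

On the right stands an open chain: C8 holds O1 as a carbonyl oxygen and keeps the trifluoromethyl group, and C5 keeps the difluorophenyl group. One bond breaks, O1-C5. Comparing the two sides, O1-C8 rises to a double bond, C4-C5 rises to a double bond, and C8-C4 drops to a single bond. Several questions are open from the drawing alone. How long is O1-C5 at the saddle point? Have the other ring bonds kept pace with it? Does O1 take up charge as its bond to C5 opens?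

Computed geometries show an O1-C5 distance of 1.48 Å at the reactant end of the path and an O1-C5 distance of 1.99 Å at the transition state. The stretched distance leaves open how much of the bonding has gone, and for that the bond orders are needed. The bond orders are of Wiberg's kind, in the IAO basis and the charges are IAO charges, at B3LYP-D3(BJ)/def2-SVP. O1-C5 stands at 50% of its change in bond order at the transition state. The breaking bond stands with a bond order of 0.49 for O1-C5, next to a bond order of 1.33 for O1-C8. The carbon framework has a bond order of 1.17 for C4-C5, beside a bond order of 1.53 for C8-C4.

Turning to the charges, the calculation shows O1 with a charge of -0.37 e at the reactant end of the path and O1 with a charge of -0.42 e at the transition state. For the carbon, the same comparison pairs C5 with a charge of 0.12 e at the reactant end of the path with C5 with a charge of 0.09 e at the transition state.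

Where between reactant and product does this structure lie? The transition state is central, and the path runs in one stage.

How high is the barrier, and where does the step end? The level is ωB97M-V/def2-TZVP//B3LYP-D3(BJ)/def2-SVP in the gas phase and the energies are given in electronic energy, unless something else is named; a barrier is counted from the minimum at the reactant end of the path. The calculation gives a barrier of 21.0 kcal/mol in electronic energy above the minimum at the reactant end of the path at ωB97M-V/def2-TZVP//B3LYP-D3(BJ)/def2-SVP in the gas phase. For the whole step it finds a reaction energy in electronic energy between the minima at the two ends of the path at ωB97M-V/def2-TZVP//B3LYP-D3(BJ)/def2-SVP in the gas phase that comes to -26.9 kcal/mol.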